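The forecaster could see the structures on both sides of the step, the bonds that change, the level of theory and the medium; it could see no number of the calculation. The step as drawn is `O=c1o[cH:2][cH:9][cH:8][c:5]1Cl.COB(OC)[C:1]#[CH:7]>>COB(OC)[C:1]1=[CH:7][C@@:5]2(Cl)C(=O)O[C@@H:2]1[CH:9]=[CH:8]2`. As drawn, from left to right, this step is a Diels-Alder reaction of a 2-pyrone with an alkyne. Partner A is `O=c1o[cH:2][cH:9][cH:8][c:5]1Cl`, which bears C2, C5, C8 and C9, and partner B is `[CH:7]#[C:1]B(OC)OC`, which bears C1 and C7.

The drawing alone shows a good deal. In partner A the ring oxygen is bonded to C2, C5 bears the chlorine and is bonded to the carbonyl carbon, and C9 and C8 link C2 to C5. In partner B, C1 carries the boron with its two methoxy groups, and C7 carries a hydrogen. C5-C7 and C2-C1 are the two bonds that form. In the product C8-C9 is drawn as a double bond, C5-C8 and C9-C2 are drawn as single bonds, and C7-C1 is drawn as a double bond. The ring oxygen and the carbonyl carbon stay bonded to C2 and C5 and bridge these two atoms in the product.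

From the structures alone the forecaster reasoned that the pyrone ring would have to give up stabilization. It reasoned that the stiff, linear alkyne would have to bend. The barrier should then exceed that of a simple diene with an activated alkene, and it should stay below that of an unactivated alkyne. The forecaster mistakenly thought that the ring oxygen made C2 the electron-rich end of the diene, though that oxygen in fact donates to C9 and to the far end, C5. It assumed, also mistakenly, that the chlorine and the carbonyl group left C5 the poorer end, which in this pyrone is C2. It judged that C1 was the most polarized carbon of the alkyne. The bond from C2 to C1 should then be the shorter of the two new bonds at the transition state, and the bond from C5 to C7 should be the longer. The forecaster concluded that the transition state would be central, neither clearly early nor clearly late.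

The calculation locates a saddle point with a single imaginary frequency of 491i cm-1. Along the path the bonds change in one stage. At that saddle point the optimised structure has a C5-C7 distance of 2.12 Å at the transition state, and the forecast of 2.34 Å for C5-C7 was 0.22 Å too long. At the oxygen-bearing end of the ring the geometry shows a C2-C1 distance of 2.22 Å; the forecast of 2.18 Å for C2-C1 was 0.04 Å too short, which counts as a hit. The guess that C2-C1 would be the shorter of the two new bonds does not hold: C5-C7 is the shorter at the transition state. The path closes with a C5-C7 distance of 1.52 Å at the product end of the path and a C2-C1 distance of 1.53 Å.

Bond orders come next. Bond orders are Wiberg bond orders in the IAO basis and charges are IAO charges, at B3LYP-D3(BJ)/def2-SVP. The saddle point carries C5-C7 with a bond order of 0.39 at the transition state and C2-C1 with a bond order of 0.34. Among the bonds present from the start, the structure has C8-C9 with a bond order of 1.50 and C5-C8 with a bond order of 1.31. Alongside them stand C9-C2 with a bond order of 1.35 and C7-C1 with a bond order of 2.39. C5-C7 has covered 40% of the way to its product bond order, and C2-C1 has covered 35% of the way to its product bond order. Of the stretching of the two forming bonds in the imaginary mode, C5-C7 makes up 51%, and of the stretching of the two forming bonds in the imaginary mode, C2-C1 makes up 49%. The two forming bonds have made 38% of their change in bond order on average at the transition state, and the pair has a synchronicity of 0.94 at the transition state. On the position of the saddle point along the path, the blind forecast that the transition state would be central does not hold: the transition state is early.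

What remains is the energy of the step. Barriers are counted from the separated molecules; unless something else is named they are given in electronic energy, in the gas phase, at ωB97M-V/def2-TZVP//B3LYP-D3(BJ)/def2-SVP. Between the two relaxed sides lies a reaction energy in electronic energy between the separate, relaxed molecules of the two sides at ωB97M-V/def2-TZVP//B3LYP-D3(BJ)/def2-SVP in the gas phase that comes to -34.9 kcal/mol. Among the frontier orbitals of the two partners, the gap from the HOMO of partner A to the LUMO of partner B at B3LYP-D3(BJ)/def2-SVP, 6.3 eV, is larger than the gap from the HOMO of partner B to the LUMO of partner A at B3LYP-D3(BJ)/def2-SVP, 5.6 eV. The saddle point requires both partners to change shape, and the electronic distortion energy of partner A at B3LYP-D3(BJ)/def2-SVP in the gas phase, 23.0 kcal/mol, is larger than that of partner B, 10.4 kcal/mol. The 23.0 kcal/mol of electronic energy to distort partner A, the 10.4 kcal/mol of electronic energy to distort partner B and the electronic interaction energy of -18.6 kcal/mol between them add up to the barrier of 14.8 kcal/mol in electronic energy above the separated molecules at B3LYP-D3(BJ)/def2-SVP in the gas phase. The climb then stands at a 19.0 kcal/mol barrier in electronic energy above the separated molecules at ωB97M-V/def2-TZVP//B3LYP-D3(BJ)/def2-SVP in the gas phase; the blind forecast of 27.0 kcal/mol for the barrier in electronic energy above the separated molecules at ωB97M-V/def2-TZVP//B3LYP-D3(BJ)/def2-SVP in the gas phase was 8.0 kcal/mol too high.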